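We begin where the forecaster began: it could see the structures and the bonds that change, and it could see no number of any calculation. So we write on the board only what it had: `c1c(cccc1)C(=C(C)C)N(C)C(=O)[CH2:4][Cl:2].[S-:9]CCO>>c1ccc(C(=C(C)C)N(C)C([CH2:4][S:9]CCO)=O)cc1.[Cl-:2]`. As drawn, the step is a displacement of chloride from a chloroacetamide by a thiolate.

Let us read the drawing slowly. C4 is a methylene carbon with Cl2 on one side and the amide carbonyl carbon on the other. S9 bears the negative charge of the hydroxyethanethiolate. The amide nitrogen carries a methyl group and an alkene carbon, and that alkene carbon bears a phenyl ring. Between the two sides of the arrow, C4-S9 forms and C4-Cl2 breaks. We have two things to ask: how high the barrier stands, and how long those two bonds are at the saddle point.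

The forecaster reasoned that the neighbouring amide carbonyl would activate C4. It argued that ion-dipole attraction would hold the thiolate tightly to the substrate, and that some of this stabilisation would be given up at the transition state. It concluded that carbonyl activation would bring the barrier below that of a simple thiolate on methyl chloride. The forecaster reasoned that a downhill step should have an early to moderately early transition state. It expected C4-Cl2 to be stretched beyond its normal length, and it expected C4-S9 to remain long, well beyond its final length.

Now we open the calculation. A neural network potential named OrbMol v2 produced structures and energies. A word on conventions: the measure is gas-phase electronic energy, from the complex of both partners, except where stated. For the height of the step, the calculation yields a 14.5 kcal/mol barrier. The blind guess of 9.5 kcal/mol for the barrier was 5.0 kcal/mol too low. A single initial conformer stands behind the barrier.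

Next we look at the geometry, beginning with the three reacting atoms. The saddle point has an angle S9-C4-Cl2 of 173° in the transition state. Now the sulfur side, and here we write the product on the board beside the saddle point. The product shows C4-S9 of length 1.82 Å at the end of the path. The computed saddle point has a C4-S9 length of 2.48 Å in the transition structure. The forecast of 2.55 Å for C4-S9 ended up 0.07 Å too long.

We can also ask how much bonding each of the two contacts carries. Charges and Wiberg bond orders are those of GFN2-xTB. In those terms the saddle point has C4-S9 with a bond order of 0.38 at the saddle and C4-Cl2 with a bond order of 0.49.

That leaves the bond to chlorine, and we set the two pictures side by side. The reactant shows a C4-Cl2 separation of 1.80 Å at the reactant end of the path. The saddle point has C4-Cl2 measuring 2.20 Å at the saddle. The forecast of 2.20 Å for C4-Cl2 was right to the printed digit. The potential stands in for ωB97M-V/def2-TZVPD.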